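The forecaster saw the two drawn molecules, the product, the list of bonds that change, the level and the medium; no energy, no distance and no charge from the calculation was available to it. The reaction is `[N-:7]=[N+:2]=[O:1].CC(C)OC(=O)[CH:8]=[CH2:5]>>CC(C)OC(=O)[C@H:8]1[N:7]=[N:2][O:1][CH2:5]1`, and partner A is `[N-:7]=[N+:2]=[O:1]`, which bears O1, N2 and N7, and partner B is `[CH2:5]=[CH:8]C(=O)OC(C)C`, which bears C5 and C8. Read off the drawings, partner A is a chain of three atoms, with a formal negative charge on N7 and a formal positive charge on N2. Partner B carries an isopropyl ester on C8, while C5 is an unsubstituted methylene end. In the product the chain is joined to the alkene at its two ends: O1-C5 forms and N7-C8 forms. The product ring so closed has five members, and C5-C8 and O1-N2 each drop to a single bond.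

The forecaster reasoned that the three-atom chain is a very stable arrangement that would gain little from bending. It expected the cost of distorting this chain to be large, and it expected no strongly complementary frontier interaction with the acrylate to make up for it. The barrier should therefore lie above that of ordinary nitrone or azide cycloadditions. The forecaster thought that the entropic cost of joining two small molecules would push the free energy above the electronic energy. On the two new bonds, the forecaster argued that the carbonyl group conjugated with C8 would best stabilise radical or anionic character developing there. It reasoned that the bond to C8 should therefore stay long at the saddle point, while the bond at the unsubstituted carbon should be further advanced. The forecaster judged that the ring would not be much more stable than its components. With such a balance and such a barrier, the transition state was expected to lie midway along the path.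

The geometry comes first. The reacting atoms form a ring of five atoms at the saddle point, with the ester carbonyl group s-cis to the reacting C5-C8 double bond, and along the path the bonds change in one stage. At the methylene end the optimised structure has an O1-C5 distance of 1.98 Å at the transition state. On this distance, the forecast of 2.05 Å for O1-C5 came out 0.07 Å too long, which counts as a hit. At the carbon that bears the ester the structure shows an N7-C8 distance of 2.06 Å. The forecast of 2.35 Å for N7-C8 came out 0.29 Å too long.

How far the electrons have moved is the next question, and for it a convention is needed: charges are IAO charges and bond orders are Wiberg bond orders in the IAO basis, at B3LYP-D3(BJ)/def2-SVP. By these measures the bond order of O1-C5 at the transition state, 0.40, and that of N7-C8, 0.41, are about the same, and the two forming bonds have made 43% of their change in bond order on average at the transition state. As to where the saddle point lies along the path, the blind forecast that the transition state would be central holds: the transition state is central.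

The height of the saddle point remains. For the energies, the level is ωB97M-V/def2-TZVP//B3LYP-D3(BJ)/def2-SVP in the gas phase and the energies are given in free energy (low modes after Grimme, 1 atm), unless something else is named; a barrier is counted from the complex of the two partners. The calculation gives a barrier of 33.1 kcal/mol in free energy (low modes after Grimme, 1 atm) above the complex of the two partners at ωB97M-V/def2-TZVP//B3LYP-D3(BJ)/def2-SVP in the gas phase. Concerning that height, the blind forecast of 34.0 kcal/mol for the barrier in free energy (low modes after Grimme, 1 atm) above the complex of the two partners at ωB97M-V/def2-TZVP//B3LYP-D3(BJ)/def2-SVP in the gas phase came out 0.9 kcal/mol too high, which counts as a hit.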